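Question: for the fragmentation `[H]/N=C\NC[CH2:2][CH:5](O)[OH:9]>>[H]/[O+]=[C-:5]/[OH:9].[H]/N=C\NC[CH3:2]`, how high is the barrier at each of the levels applied to one set of optimised structures?

Answer. Start with the reactant `[H]/N=C\NC[CH2:2][CH:5](O)[OH:9]`. C5 is the end carbon of the chain and carries two hydroxyl groups, one of them with O9, together with the hydrogen H5 and the methylene carbon C2. C2 is linked through one further methylene group to the nitrogen of a formamidine unit, which takes no part in the bond changes. On the product side stand `[H]/[O+]=[C-:5]/[OH:9]`, in which C5 keeps only its two oxygen atoms, and `[H]/N=C\NC[CH3:2]`, in which C2 has become a methyl carbon bearing the former H5. Reading the two sides against each other, C5-C2 breaks, C5-H5 breaks, and C2-H5 forms. H5 thus passes from C5 to the neighbouring carbon while the carbon-carbon link between them is given up. At the saddle point C2, C5 and H5 make up a three-membered ring of reacting atoms, and O9 sits outside that ring on C5.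

The saddle point and the minima on both sides of it were optimised at B3LYP-D3(BJ)/def2-SVP in the gas phase; each of the other levels is a single point on those structures. Two questions are open. What does the barrier amount to at each level? What does each level give for the reaction energy?

A word on conventions comes before any energy: what follows is electronic energy at B3LYP-D3(BJ)/def2-SVP in the gas phase wherever nothing else is named, with each barrier counted from the minimum at the reactant end of the path.

As for the barriers, keeping the structures of the saddle point and of the minima on both sides as B3LYP-D3(BJ)/def2-SVP gave them, the barrier in electronic energy above the minimum at the reactant end of the path in the gas phase is 74.5 kcal/mol at B3LYP-D3(BJ)/def2-SVP, 82.7 kcal/mol at M06-2X/def2-TZVP and 82.2 kcal/mol at ωB97M-V/def2-TZVP.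

The reaction energies come next, in the same order of levels. The geometry's own level yields a 32.3 kcal/mol reaction energy in electronic energy between the minima at the two ends of the path at B3LYP-D3(BJ)/def2-SVP in the gas phase. The next single point returns a 35.4 kcal/mol reaction energy in electronic energy between the minima at the two ends of the path at M06-2X/def2-TZVP//B3LYP-D3(BJ)/def2-SVP in the gas phase. The remaining single point has a 32.5 kcal/mol reaction energy in electronic energy between the minima at the two ends of the path at ωB97M-V/def2-TZVP//B3LYP-D3(BJ)/def2-SVP in the gas phase.

Now the shifts of the barrier against the geometry's own level. In electronic energy in the gas phase, the change from B3LYP-D3(BJ)/def2-SVP to M06-2X/def2-TZVP//B3LYP-D3(BJ)/def2-SVP raises the barrier, counted from the minimum at the reactant end of the path, by 8.1 kcal/mol. In electronic energy in the gas phase, the change from B3LYP-D3(BJ)/def2-SVP to ωB97M-V/def2-TZVP//B3LYP-D3(BJ)/def2-SVP raises the barrier, counted from the minimum at the reactant end of the path, by 7.7 kcal/mol.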